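At the reactant end of the path, before any bond has started to change, the whole step stands as drawn: `O=[C:8]1[CH2:2][C@@H:4](C2CC2)[CH2:5]1>>O=[C:8]=[CH2:2].C1CC1[CH:4]=[CH2:5]`. The left side is one molecule, `O=[C:8]1[CH2:2][CH:4](C2CC2)[CH2:5]1`; the right side is two, `[CH2:2]=[C:8]=O` and `[CH2:5]=[CH:4]C1CC1`. As drawn, from left to right, this step is a [2+2] cycloreversion of a cyclobutanone to a ketene and an alkene. In the reactant, four carbons make up a four-membered ring, in the sequence C8, C2, C4, C5 and back to C8. C8 is the carbonyl carbon: it carries the oxygen through a double bond and has two ring neighbours, C2 and C5. C2 and C5 are methylene carbons, each with two hydrogens, and each is bonded to both C8 and C4. C4 carries one hydrogen and a cyclopropyl group, the sole substituent on the ring besides the carbonyl oxygen. C4 and C8 share no bond. No atom on either side bears a formal charge. Two bonds break, and they are the two ring bonds that share no atom. C2-C4 breaks; it joins a methylene carbon to the carbon with the cyclopropyl group. C5-C8 breaks; it joins the other methylene carbon to the carbonyl carbon. Each of the four ring carbons thus gives up exactly one ring neighbour, and no hydrogen changes its carbon. The other two ring bonds stay in place. C2-C8 rises to a double bond: C8 and C2 leave as the ketene, in which C8 has double bonds to both the oxygen and C2, and C2 is a methylene end. C4-C5 rises to a double bond: C4 and C5 leave as the alkene, in which C5 is a methylene end and C4 keeps its hydrogen and its cyclopropyl group. The seven carbons of the reactant are thereby divided into two in the ketene and five in the alkene. The cyclopropyl group sits on C4 on both sides of the arrow, and its three-membered ring is drawn the same in the reactant and in the alkene. The carbon-oxygen double bond is likewise drawn on both sides.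

A bond's progress is the share made of its change in Wiberg bond order from end to end of the path; the energies, electronic, in the gas phase, at B3LYP-D3(BJ)/def2-SVP, count from the minimum at the reactant end of the path. This step's barrier is 44.3 kcal/mol and its reaction energy +21.2 kcal/mol. The saddle point in numbers: C2-C4 2.59 Å (bond order 0.28) and C5-C8 1.69 Å (bond order 0.68). 50%: so far, on the mean, the two breaking bonds have come at the saddle point; over 32 steps of the class, computed alike, the median is 52%, and the middle eight tenths run from 49% to 56%: this step lies at the lower edge of that span. Up to a reaction energy of +22.7 kcal/mol, their median, these steps make up the less uphill half, with saddle points at a median of 51%; the other half at 52%: in this class the two halves do not part clearly; this step is of the less uphill half. Three classes, computed alike and ordered by their median reaction energies, each with that median and, behind it, the median of how far the bonds have come at its saddle points: an intramolecular Diels-Alder reaction, 166 steps: -36.3 kcal/mol, 35%; a transfer of two hydrogens from formic acid to a carbonyl group, drawn as one step, 66 steps: -17.7 kcal/mol, 42%; this step's class, 32 steps: +22.7 kcal/mol, 52%. Of every 100 steps of this step's class 97 have the bond in C2-C4's place further along at the saddle point, 0 the one in C5-C8's place, and in 3 the two are level or no call can be made; in this step C2-C4 is the further along.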